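`C[Se:6]c1ncco1.Clc1ccc([C:2](=[O:5])[O:9][OH:1])cc1`

Exam question: trace the reaction path on which the selenide takes up O1 from the peracid, and state where the transition state lies and in what sequence the bonds change.

The bonds that have to be made are Se6-O1 and H1-O5, and the bonds that have to be broken are O1-H1 and O1-O9. The reaction as drawn is `C[Se:6]c1ncco1.Clc1ccc([C:2](=[O:5])[O:9][OH:1])cc1>>C[Se@@:6](c1ncco1)=[O:1].Clc1ccc([C:2]([OH:5])=[O:9])cc1`. As drawn, from left to right, this step is an oxidation of a selenide to the selenoxide by a peracid.

The selenide has a five-membered ring holding one nitrogen atom and one oxygen atom. That ring and a methyl group are the two groups on Se6. In the peracid, C2 carries a benzene ring with chlorine para to C2, a double bond to O5 and a single bond to O9; O9 is joined to O1, and O1 carries H1. In the acid on the right, O5 carries the former H1 and O9 is the doubly bonded oxygen on C2. H1 passes from O1 to O5, and O1 passes from O9 to Se6. As drawn, C2-O5 drops to a single bond and O9-C2 rises to a double bond.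

For what comes next, by bond order is meant the Wiberg bond order in the IAO basis. Unless something else is named, an energy here is an electronic energy at B3LYP-D3(BJ)/def2-SVP in the gas phase, and a barrier is counted from the complex of the two partners. In the calculation, the atoms to watch are Se6, O1, O5, O9 and H1: at 3% of the stretch of the path in which the bonds change the electronic energy at B3LYP-D3(BJ)/def2-SVP in the gas phase is 10.4 kcal/mol above the complex of the two partners, with Se6-O1 at 2.59 Å (bond order 0.08), H1-O5 at 1.76 Å (0.10), O1-H1 at 0.99 Å (0.75), O1-O9 at 1.47 Å (0.90).

Where does the transition state lie? The transition state comes at 41% of the stretch of the path in which the bonds change. How high does it stand? The calculation gives a barrier of 16.2 kcal/mol at B3LYP-D3(BJ)/def2-SVP in the gas phase, in electronic energy, above the complex of the two partners. Beside it stands a barrier of 23.9 kcal/mol at ωB97M-V/def2-TZVP//B3LYP-D3(BJ)/def2-SVP in the gas phase, in electronic energy, above the complex of the two partners.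

How far have the bond changes come at this point? Judged by how far the bond changes have come at the transition state, 26% on average (under 40% early, over 60% late), the transition state is early; the per cent of the stretch says where it lies on the way, which is another measure. Which of the two new bonds has come further there? At the transition state, H1-O5 is less advanced than Se6-O1. And which of the two bonds at O1 that break? At the transition state, O1-H1 is less advanced than O1-O9.

Do the bonds change together or one after the other? Along the path O1-O9 changes before O1-H1, and along the path Se6-O1 changes before H1-O5. Along the path H1-O5 and O1-H1 change together. The path has a single stage.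

Back on the path, the bonds to read are H1-O5 and O1-H1: at 76% of the stretch of the path in which the bonds change the electronic energy at B3LYP-D3(BJ)/def2-SVP in the gas phase is 10.9 kcal/mol above the complex of the two partners, with Se6-O1 at 1.89 Å (bond order 0.80), H1-O5 at 1.57 Å (0.22), O1-H1 at 1.06 Å (0.64), O1-O9 at 2.17 Å (0.17). The path goes on beyond the point at 76% of that stretch: the energy there is still 42.7 kcal/mol above the minimum at the product end of the path. For the whole step, the calculation has a reaction energy of -31.8 kcal/mol at B3LYP-D3(BJ)/def2-SVP in the gas phase, in electronic energy, between the minima at the two ends of the path.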